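Where on its path does the saddle point of this step lie, and does the step stand with the others of its class?

Let us begin at the reactant end of the path, before any bond has started to change. The reaction as drawn is `N#C[C:9]1=[C:4](C#N)[C@@H:8]2[CH2:11][CH2:1][C@H:10]1[CH:2]=[C:5]2c1cccnc1>>N#C[c:9]1[c:4](C#N)[cH:8][c:5](-c2cccnc2)[cH:2][cH:10]1.[CH2:11]=[CH2:1]`. As drawn, from left to right, this step is a retro-Diels-Alder loss of an alkene from a bicyclooctadiene to an arene.

Take the reactant, `N#C[C:4]1=[C:9](C#N)[C@@H:10]2[CH:2]=[C:5](c3cccnc3)[C@H:8]1[CH2:11][CH2:1]2`, atom by atom. It has two bridgehead carbons, C8 and C10, each carrying one hydrogen, and three bridges of two carbons run between them. In one bridge, C4 and C9 are joined by a double bond. In a second, C5 and C2 are also joined by a double bond. The third bridge is made of C11 and C1, two methylene groups joined by a single bond. C8 is bonded to C4, C5 and C11, and C10 is bonded to C9, C2 and C1. Any two bridges, with the two bridgeheads, trace a ring of six atoms.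

Now look at what the reacting atoms bear. C4 and C9 each carry a cyano group. C5 carries a pyridine ring, attached through a ring carbon, and one further carbon stands between that attachment point and the ring nitrogen. C2 carries a hydrogen, and C11 and C1 carry hydrogens alone. The neighbours of the two bridgeheads are therefore different: C8 is bonded to the carbon with the cyano group and to the carbon with the pyridine ring, while C10 is bonded to the carbon with the other cyano group and to C2.

Next, the bonds. Two bonds break, C8-C11 and C10-C1, and each joins a bridgehead to the methylene bridge. C11 and C1 leave as ethene, `[CH2:11]=[CH2:1]`, and C1-C11 rises to a double bond. The six carbons C8, C4, C9, C10, C2 and C5 stay in one ring, the ring of the arene `N#C[c:9]1[cH:10][cH:2][c:5](-c2cccnc2)[cH:8][c:4]1C#N`. In the reactant, C4-C9 and C2-C5 are drawn as double bonds, and C8-C4, C8-C5, C9-C10 and C10-C2 as single bonds. In the product, all six are bonds of the arene ring. The two cyano groups stand on neighbouring ring carbons there, and the pyridine ring stays on C5.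

A bond's progress is the share made of its change in Wiberg bond order from end to end of the path; the energies, electronic, in the gas phase, at B3LYP-D3(BJ)/def2-SVP, count from the minimum at the reactant end of the path. The step has a barrier of 30.9 kcal/mol and a reaction energy of +0.3 kcal/mol. The saddle point has C8-C11 at 2.10 Å (bond order 0.47) and C10-C1 at 2.13 Å (bond order 0.44). 52%: so far, on the mean, the two breaking bonds have come at the saddle point; over 43 steps of the class, computed alike, the median is 50%, and the middle eight tenths run from 49% to 50%: this step lies over the upper end of that span. Of these steps the half with a reaction energy of -10.3 kcal/mol or under has its saddle points at a median of 49%, the other half at 50%: within a point of each other: in this class the two halves do not part; this step is of the less downhill half. Three classes computed alike, in the order of their median reaction energies, each with that median and with the median of how far the bonds have come at its saddle points: a 1,3-dipolar cycloaddition of an azomethine ylide to an alkene, 258 steps: -43.0 kcal/mol, 27%; this step's class, 43 steps: -10.3 kcal/mol, 50%; a Chugaev elimination, 42 steps: +2.6 kcal/mol, 45%. Eight of ten or more of the steps of this step's class keep within one point of its median; allow for as much on a next step of the class.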